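Study notes on one step: `F\C([C:2](=O)[O-:5])=C(/C=C/C=C/c1c2-c(ccccc2)cc1)C.C[CH2:6][Br:7]>>F\C(=C(C)/C=C/C=C/c1c2-c(ccccc2)cc1)[C:2]([O:5][CH2:6]C)=O.[Br-:7]`.

On sight of these structures the forecaster pictured O5 attacking C6 with bromide leaving. The step is an SN2 attack on an alkyl halide by a carboxylate.

As drawn, O5 is the negatively charged oxygen on C2, and C6 is the methylene carbon of the bromoethane, which carries Br7. The new bond O5-C6 forms and C6-Br7 breaks. The substrate's carboxylate group becomes an ethyl ester group, and bromide is the other product. The carbon next to C2 bears the fluorine, and C6 bears a methyl group.

The forecaster reasoned that a carboxylate would be a weak nucleophile with its charge spread over two oxygens. It thought the fluorine would weaken it a little further. The forecaster expected the long conjugated chain to help with the charge only slightly. It assumed the carboxylate would be twisted and only partly conjugated. The forecaster judged that the methyl group on C6 would add some cost. It argued that the barrier would have to include the loss of the binding between the two partners. The forecaster assumed the large substrate would cling a little harder to its partner, and it thought this would add to the barrier too. It expected a moderately exothermic step with a strong new carbon-oxygen bond. With all that in hand the forecaster guessed one figure for the barrier. For the transition state it expected C6-Br7 to be stretched and O5-C6 to remain long, and it guessed a length for each.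

Now the calculation. The source of the structures and energies is OrbMol v2 (a neural network potential). For the energies, the zero is the two partners' complex, with gas-phase electronic energy, except where stated.

This step has a barrier that comes to 15.2 kcal/mol. The blind guess of 18.0 kcal/mol for the barrier lies 2.8 kcal/mol over the calculated value. One initial conformer lies behind the barrier.

Next, the bonds themselves. Here the charges and the Wiberg bond orders were taken from GFN2-xTB. Bond by bond, the saddle point structure carries an O5-C6 bond order of 0.32 in the transition structure, a C6-Br7 bond order of 0.50 and a C2-O5 bond order of 1.40. The same structure has an angle O5-C6-Br7 of 164° at the saddle point.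

On to the lengths, bromide's side to begin with. The optimised structures have a C6-Br7 separation of 1.98 Å at the reactant end of the path and a C6-Br7 distance of 2.47 Å in the transition state. The forecast of 2.38 Å for C6-Br7 is 0.09 Å shorter than the calculated value.

Then the oxygen's side. The ester shows O5-C6 measuring 1.47 Å at the path's end, and the saddle point shows O5-C6 of length 2.05 Å in the transition state. The forecast of 2.02 Å for O5-C6 is 0.03 Å shorter than the calculated value. The potential imitates ωB97M-V/def2-TZVPD.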